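How high is the barrier when the saturated ring of this molecule changes shape? The structure to read is `c1([N:3]2[CH2:4][CH2:7][CH:6]([F:5])[CH2:1][CH2:2]2)n2nc(c(-c3cc4c(cc3)NC(C4)=O)c2ccn1)-c1ccc(cc1)F`. Atoms C2, C1, C6, C7, C4 and N3 form a piperidine ring, and that ring is the moving part. N3 is bonded to a carbon of a fused aromatic ring pair, and this carbon stands between a ring nitrogen and the bridgehead nitrogen. F5 sits on C6, across the ring from N3. The far side of the fused rings holds a fluorophenyl group and an oxindole, and both lie outside the moving part. Both energies and geometries stem from OrbMol v2, which is a neural network potential. The calculation follows a single path. The motion is a piperidine ring moving out of its chair. The drawing leaves several questions open. Which chair is the start? The chair is the one in which F5 on C6 is axial. Which of the chairs lies lower? Whether this chair is the lower of the two was not computed. Where does the ring go? The ring starts as a chair and ends as a twist-boat. How does N3 respond along the way? The total of the bond angles around N3 moves from about 350° through 354° at the transition state to about 355°. How deep is the fold of the ring at each point? In the chair the total pucker of the ring is 0.56 Å, at the saddle point 0.56 Å, in the twist-boat 0.76 Å. Now the energies can be read. Gas-phase electronic energy is meant, counted from the first minimum, unless noted. The path crosses a saddle point 10.2 kcal/mol above the start in electronic energy. The end lies 5.2 kcal/mol above the start in electronic energy. That leaves 5.0 kcal/mol in electronic energy for the reverse step. In answer to the opening question, the molecule faces a barrier of 10.1 kcal/mol in free energy at 298 K, low modes after Grimme. The barrier comes from a single initial conformer. In free energy at 298 K, end minus start is 4.9 kcal/mol. The potential approximates ωB97M-V/def2-TZVPD. All of these figures belong to the single step drawn here. The step ends before the inverted chair, which was not calculated.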